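For the step `C=CC[N+:8](=[CH2:7])[O-:4].COB(OC)[CH:2]=[CH2:9]>>C=CC[N:8]1[CH2:7][C@@H:2](B(OC)OC)[CH2:9][O:4]1`, what is "the barrier", and how does the quoted number depend on the kind of energy and the level of theory?

The new bonds are C7-C2 and O4-C9. C7-N8 drops to a single bond, and so does C2-C9. As drawn, the product links N8, C7, C2, C9 and O4 in a ring of five atoms, with the dimethoxyboryl group on C2. The carbon-carbon double bond in the side chain on N8 stays as it is drawn. The step drawn here, read from left to right, is a 1,3-dipolar cycloaddition of a nitrone to an alkene. The calculation has an exo transition state, in which the reacting atoms form a ring of five atoms.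

Three things are open. How high is this saddle point? How far does its number move from one kind of energy to the next? And what do other levels give on the same geometries?

One convention comes first: energies are given in electronic energy at ωB97M-V/def2-TZVP//B3LYP-D3(BJ)/def2-SVP in the gas phase and a barrier is counted from the separated molecules, unless something else is named. Bare electronic energy gives the step a 9.0 kcal/mol barrier at ωB97M-V/def2-TZVP//B3LYP-D3(BJ)/def2-SVP in the gas phase, in electronic energy, above the separated molecules.

Now the kinds of energy, in turn. Zero-point energy is the vibrational energy that a molecule retains even in its lowest state. With this term included, the step has an 11.0 kcal/mol barrier at ωB97M-V/def2-TZVP//B3LYP-D3(BJ)/def2-SVP in the gas phase, in electronic energy with zero-point energy, above the separated molecules. As a shift, at B3LYP-D3(BJ)/def2-SVP in the gas phase, electronic energy with zero-point energy in place of electronic energy raises the barrier, counted from the separated molecules, by 2.0 kcal/mol. Enthalpy is the next kind, and the step shows a 10.1 kcal/mol barrier at ωB97M-V/def2-TZVP//B3LYP-D3(BJ)/def2-SVP in the gas phase, in enthalpy, above the separated molecules. Expressed as a shift, at B3LYP-D3(BJ)/def2-SVP in the gas phase, enthalpy in place of electronic energy raises the barrier, counted from the separated molecules, by 1.1 kcal/mol. Free energy comes next, and here the step has a 24.6 kcal/mol barrier at ωB97M-V/def2-TZVP//B3LYP-D3(BJ)/def2-SVP in the gas phase, in free energy (harmonic, 1 atm), above the separated molecules. As a shift, at B3LYP-D3(BJ)/def2-SVP in the gas phase, free energy (harmonic, 1 atm) in place of electronic energy raises the barrier, counted from the separated molecules, by 15.6 kcal/mol. With the treatment of the low modes changed, the step shows a 25.3 kcal/mol barrier at ωB97M-V/def2-TZVP//B3LYP-D3(BJ)/def2-SVP in the gas phase, in free energy (low modes after Grimme, 1 atm), above the separated molecules. The standard state is the remaining setting. The harmonic treatment then gives a 22.7 kcal/mol barrier at ωB97M-V/def2-TZVP//B3LYP-D3(BJ)/def2-SVP in the gas phase, in free energy (harmonic, 1 M), above the separated molecules. The treatment of the low modes, with the same standard state, gives a 23.4 kcal/mol barrier at ωB97M-V/def2-TZVP//B3LYP-D3(BJ)/def2-SVP in the gas phase, in free energy (low modes after Grimme, 1 M), above the separated molecules.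

The geometries now stay as they are, and the level of theory changes. With the saddle point and the minima on both sides kept as optimised at B3LYP-D3(BJ)/def2-SVP, the barrier in electronic energy above the separated molecules in the gas phase comes to 4.0 kcal/mol at B3LYP-D3(BJ)/def2-SVP, 12.2 kcal/mol at B3LYP/6-31G(d), 4.8 kcal/mol at M06-2X/6-31G(d) and 9.0 kcal/mol at ωB97M-V/def2-TZVP. Two of these values can also be read as shifts. With B3LYP-D3(BJ)/def2-SVP as the reference, B3LYP/6-31G(d)//B3LYP-D3(BJ)/def2-SVP gives a barrier, counted from the separated molecules, that is 8.2 kcal/mol higher, in electronic energy in the gas phase. For the other, with B3LYP-D3(BJ)/def2-SVP as the reference, M06-2X/6-31G(d)//B3LYP-D3(BJ)/def2-SVP moves the barrier, counted from the separated molecules, by no more than 0.8 kcal/mol, in electronic energy in the gas phase: the two values count as about the same.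

Where does the path lead, from these reactants to `C=CCN1C[C@@H](B(OC)OC)CO1`? The calculation finds a -19.3 kcal/mol reaction energy at B3LYP-D3(BJ)/def2-SVP in the gas phase, in electronic energy, between the minima at the two ends of the path. The step has a -26.3 kcal/mol reaction energy at ωB97M-V/def2-TZVP//B3LYP-D3(BJ)/def2-SVP in the gas phase, in electronic energy, between the minima at the two ends of the path.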